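Bonds to make and break, reading off `C[N+:4]([CH-:1][C:7](OC(F)(F)F)=[CH2:6])=[CH2:5]>>C[N:4]1[CH:1]=[C:7](OC(F)(F)F)[CH2:6][CH2:5]1`: C5-C6 forms between the two methylene ends, and no bond breaks outright. In the same step N4-C5 drops to a single bond, C7-C6 drops to a single bond, and C1-C7 rises to a double bond.

The reactant is an open-chain ylide with formal charges on neighbouring atoms: plus on N4, minus on C1. Its five atoms C5, N4, C1, C7 and C6 make a chain with a methylene carbon at each end. N4 carries a methyl group as well as its two chain neighbours. C1 carries one hydrogen and links N4 to C7. C7 holds the trifluoromethoxy group, and C6 at the chain's end has two hydrogens, as does C5 at the other end.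

The product is a neutral five-membered ring with one nitrogen atom. In it N4 has three single bonds, C5 and C6 are ring methylene carbons, and C1 and C7 are the two ends of the ring's double bond.

Of this reaction's class 49 reactions are computed by us and summarised on a card (the numbers of one class's reactions, counted together); each is, as drawn, a 1,5-electrocyclisation of a C-vinyl azomethine ylide; without exception they start from an N-methyl azomethine ylide with a CH2 end and a 1-substituted vinyl group on its other carbon, or an azomethine ylide with a CH2 end and a prop-1-en-2-yl group on its other carbon and a carbon group on nitrogen. Electronic energies throughout, at ωB97M-V/def2-TZVP//B3LYP-D3(BJ)/def2-SVP in the gas phase; barriers are measured from the minimum at the reactant end of the path. The card's median barrier is 8.8 kcal/mol, and eight of ten of its barriers lie between 7.5 kcal/mol and 10.5 kcal/mol. As an estimate for a member left out, the median of the others has a mean absolute error of 1.0 kcal/mol; for 88% of the members it lies within two kcal/mol. For this reaction, left out of the count, the card says 8.8 kcal/mol. Computed for this reaction itself, the barrier is 10.1 kcal/mol. The range of eight in ten of the card's barriers has this one inside it. By 1.3 kcal/mol the estimate is too low: a miss larger than the card's mean error, 1.0 kcal/mol. At the saddle point, C5-C6: between 2.43 Å and 2.54 Å in eight of ten of the card's reactions, 2.50 Å by the card's estimate, 2.43 Å in the calculation.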